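What has to be made and broken in `C[C:6](=O)[C:3](N)(O)[C:5](C)=[CH2:7]>>C[C:6](=O)[CH2:7]/[C:5](C)=[C:3](\N)O`? The new bond is C7-C6, and C3-C6 breaks. C3-C5 rises to a double bond and C7-C5 drops to a single bond. Read off the drawing, C6 is a carbonyl carbon that carries a methyl group and is bonded to C3, which also holds an amino group and a hydroxy group. C5 carries a methyl group, and C7 is the methylene end of its double bond. In the product C6 is bonded to C7, and C3 keeps its amino group and its hydroxy group. So the carbonyl carbon has changed its neighbour and the carbon-carbon double bond has changed its place. That much the structures tell; the energy they leave open. How high is the saddle point between these two minima? Is that height a property of the step alone, or does the answer depend on the level at which it is asked? And where does the product end of the path lie against the reactant end?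

What has to be known about the geometries? The saddle point and the minima on both sides were optimised at B3LYP-D3(BJ)/def2-SVP in the gas phase. At that saddle point the reacting atoms C3, C5, C7 and C6 form a ring of four atoms. Every other level here is a single point on those geometries. Before any energy is named, the terms need fixing: unless something else is named, an energy here is an electronic energy at B3LYP-D3(BJ)/def2-SVP in the gas phase, and a barrier is counted from the minimum at the reactant end of the path.

The differences come next, and the values wait. What does the dispersion term do to this barrier? At B3LYP-D3(BJ)/def2-SVP, in electronic energy, the D3(BJ) dispersion term moves the barrier, counted from the minimum at the reactant end of the path, by 0.2 kcal/mol, which counts as about the same. What does the step to M06-2X/def2-TZVP do? Going from B3LYP-D3(BJ)/def2-SVP to M06-2X/def2-TZVP//B3LYP-D3(BJ)/def2-SVP, in electronic energy in the gas phase, moves the barrier, counted from the minimum at the reactant end of the path, by 0.7 kcal/mol, which counts as about the same. And the step to ωB97M-V/def2-TZVP? Going from B3LYP-D3(BJ)/def2-SVP to ωB97M-V/def2-TZVP//B3LYP-D3(BJ)/def2-SVP, in electronic energy in the gas phase, moves the barrier, counted from the minimum at the reactant end of the path, by 0.9 kcal/mol, which counts as about the same.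

Now the barriers themselves, in the same order of levels, with the level of the geometries at the head. The calculation has a barrier in electronic energy above the minimum at the reactant end of the path at B3LYP-D3(BJ)/def2-SVP in the gas phase that comes to 57.4 kcal/mol. The same saddle point shows a barrier in electronic energy above the minimum at the reactant end of the path at B3LYP/def2-SVP//B3LYP-D3(BJ)/def2-SVP in the gas phase that comes to 57.2 kcal/mol. Next stands a barrier in electronic energy above the minimum at the reactant end of the path at M06-2X/def2-TZVP//B3LYP-D3(BJ)/def2-SVP in the gas phase that comes to 56.7 kcal/mol. The final level in the order brings a barrier in electronic energy above the minimum at the reactant end of the path at ωB97M-V/def2-TZVP//B3LYP-D3(BJ)/def2-SVP in the gas phase that comes to 58.3 kcal/mol.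

What remains is the energy between the two ends of the path, asked at the same levels in the same order. For the optimised pair of minima there is a reaction energy of -2.5 kcal/mol in electronic energy between the minima at the two ends of the path at B3LYP-D3(BJ)/def2-SVP in the gas phase. The same two structures show a reaction energy of -3.4 kcal/mol in electronic energy between the minima at the two ends of the path at B3LYP/def2-SVP//B3LYP-D3(BJ)/def2-SVP in the gas phase. Next stands a reaction energy of -1.8 kcal/mol in electronic energy between the minima at the two ends of the path at M06-2X/def2-TZVP//B3LYP-D3(BJ)/def2-SVP in the gas phase. The final level brings a reaction energy of -0.8 kcal/mol in electronic energy between the minima at the two ends of the path at ωB97M-V/def2-TZVP//B3LYP-D3(BJ)/def2-SVP in the gas phase.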